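I look at the drawing. `OC[C@@H:6]([C@@H:5]1[CH2:1][C@@H:4]([C@@H:9]([CH2:2][CH2:8]1)[CH3:3])[N:7](c1c2c([nH]cc2)ncn1)C)C` I start at the hydroxyl end of the side chain. That oxygen sits on a methylene carbon, and that carbon is bonded to C6. C6 also carries a methyl group. The C6-C5 bond takes me into the ring. From C5 I walk on through C1, C4, C9, C2 and C8, and then I am back at C5. That ring is the moving part. Both energies and geometries come from a neural network potential, OrbMol v2. Now I read the ring's groups. C4 carries N7. N7 carries a methyl group and a fused heteroaromatic pair of rings. C9 carries the methyl carbon C3. C3 on C9 is axial, C6 on C5 is equatorial and N7 on C4 is equatorial in the starting chair. The step is a cyclohexane ring leaving its chair.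

The forecaster took a plain cyclohexane ring as the baseline and asked how the substituents shifted its crossing and its twist-boat. It judged that the start was not a fully relaxed chair, since the axial methyl C3 bore on the axial hydrogens at C8 and C1 and sat gauche to the amino group on C4. It reasoned that flattening the ring around C9 released part of that strain, which put both the barrier and the end energy a little under the plain ring values. Against this it weighed the large equatorial groups on C4 and C5, which resisted torsional change, and it saw C3 and N7 pressed together as the C9-C4 segment flattened, forcing the aryl amino group to rotate. It thought the hydroxy side chain on C6 adapted at little cost, though it allowed for some added strain if C5 turned pseudo-axial. It pictured the twist-boat keeping both large groups pseudo-equatorial and moving the methyl to a roomier position. In the end it called a barrier a little under the plain ring value and an end point a little above the start.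

I turn to the calculation. The potential imitates ωB97M-V/def2-TZVPD. I begin with the shapes along the path. From the chair the ring goes over to a twist-boat. The ring's puckering amplitude reads 0.60 Å at the saddle point, against 0.59 Å in the chair and 0.80 Å in the twist-boat. Then I read the energies. Gas-phase electronic energy is meant, counted from the starting minimum. The ring crosses a 10.9 kcal/mol barrier. The path started from a single initial conformer. I check the first call. On the barrier the forecaster named 10.0 kcal/mol, which is 0.9 kcal/mol too low. I move on to the end of the path. The step ends 5.0 kcal/mol above its start. I check the second call. On the end minus the start the forecaster named 4.5 kcal/mol, which is 0.5 kcal/mol too low. I write down 5.9 kcal/mol for the reverse step. I return to C9 and its methyl group. A chair with an axial group need not be the lower of the ring's two chairs. The other chair lies beyond this step and was not calculated.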